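Look at `O=[C:5]1C[O:6][CH2:7]1` with me before any number comes up. You have a ring of four atoms. C5 is the carbonyl carbon, and it is bonded to C7 on one side and to a methylene group on the other. O6 is the ring oxygen, joined to that methylene group and to C7. C7 carries H7.

Now the product, `O=[CH:5]C[O+:6]=[CH-:7]`. What has to happen? C5-H7 forms, so the carbonyl carbon becomes an aldehyde carbon. C7-H7 breaks. C5-C7 breaks, so the ring opens to a chain. C7 is drawn with a negative formal charge and with a double bond to O6, which is drawn positive. The three atoms C5, C7 and H7 make up the small ring of the transition state.

What would you expect from these drawings alone? A forecaster who saw only the structures tried it. The forecaster reasoned that a product with both formal charges left without any group to take them up should lie high in energy. It reasoned that the transition state should therefore look like the product, and that the barrier should be close to the reaction energy with an extra cost for a hydrogen bridging two carbons. On the sequence, the forecaster thought that stretching the ring carbon-carbon bond would be the cheapest opening motion, helped by the lone pair on O6. The forecaster held that H7 could swing over only once that bond was lengthened. It thus expected the cleavage to go ahead of the hydrogen shift, and it expected the shift to make a separate second phase of the path.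

Now follow the path itself. Two conventions come up front: barriers are counted from the minimum at the reactant end of the path; unless something else is named they are given in electronic energy, in the gas phase, at B3LYP-D3(BJ)/def2-SVP. And by bond order is meant the Wiberg bond order in the IAO basis, by charge the IAO charge.

Where is the top, and where is H7 when you get there? Keep your eye on the triangle of C5, C7 and H7: 54% into the stretch of the path in which the bonds change, the electronic energy at B3LYP-D3(BJ)/def2-SVP in the gas phase stands at 65.2 kcal/mol above the minimum at the reactant end of the path; C5-H7 is 1.16 Å long (bond order 0.78), C7-H7 is 2.00 Å long (0.10), C5-C7 is 1.78 Å long (0.64). As for the place of the top, the transition state comes at 54% of the stretch of the path in which the bonds change.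

Which bond has moved on and which is still holding there? The calculation says that at the transition state, C5-H7 is further along than C5-C7, and that at the transition state, C7-H7 is further along than C5-C7. On the sequence: the blind forecast that C5-C7 would change before C5-H7 along the path does not hold: along the path C5-H7 changes before C5-C7. For the bond that H7 leaves, along the path C7-H7 changes before C5-C7.

If you want to place these changes on the path, C5-H7 is half changed at 23% of the stretch of the path in which the bonds change, while C5-C7 is half changed at 64% of that stretch.

Does the path split into separate phases? On that question, the blind forecast that the path would run in two stages does not hold: the path has a single stage. On the place of the top, the forecast that the transition state would be late holds: judged by how far the bond changes have come, the transition state is late.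

What remains to be done beyond the top? Look at the distance between the two carbons that used to close the ring, and at the energy at the end of the stretch: 99% into the stretch of the path in which the bonds change, the electronic energy at B3LYP-D3(BJ)/def2-SVP in the gas phase stands at 55.9 kcal/mol above the minimum at the reactant end of the path; C5-H7 is 1.12 Å long (bond order 0.88), C7-H7 is 2.44 Å long (0.01), C5-C7 is 2.29 Å long (0.17).

How high is the climb, then? The calculation gives a 65.2 kcal/mol barrier in electronic energy above the minimum at the reactant end of the path at B3LYP-D3(BJ)/def2-SVP in the gas phase. With the energy taken again on the same geometries, it gives a 66.6 kcal/mol barrier in electronic energy above the minimum at the reactant end of the path at ωB97M-V/def2-TZVP//B3LYP-D3(BJ)/def2-SVP in the gas phase. As for the height, the blind forecast of 62.0 kcal/mol for the barrier in electronic energy above the minimum at the reactant end of the path at B3LYP-D3(BJ)/def2-SVP in the gas phase came out 3.2 kcal/mol too low.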